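The bonds to make in `F/[CH:7]=[CH:1]/[CH:8]=[CH2:5].CC[C:4](C=O)=[CH2:6]>>CC[C@:4]1(C=O)[CH2:5][CH:8]=[CH:1][C@@H:7](F)[CH2:6]1` are C5-C4 and C7-C6. Two new carbon-carbon bonds form, and none of the drawn bonds breaks outright. The rest is a shift among the double bonds: C8-C1 rises to a double bond, while C5-C8 drops to a single bond, C1-C7 drops to a single bond and C4-C6 drops to a single bond. The fluorine stays on C7, the ethyl and formyl groups stay on C4, and the product carries a ring of six carbons: C4, C5, C8, C1, C7 and C6. As drawn, from left to right, this step is a Diels-Alder reaction.

Planning this step, I want one number for the climb. How high is it? Which energy is being quoted, and where does the count start? One saddle point can carry several honest numbers, so those questions come before any of them.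

The level is ωB97M-V/def2-TZVP//B3LYP-D3(BJ)/def2-SVP in the gas phase, the energies are given in electronic energy and a barrier is counted from the separated molecules, unless something else is named. On that footing the step faces a barrier that comes to 19.4 kcal/mol in electronic energy above the separated molecules at ωB97M-V/def2-TZVP//B3LYP-D3(BJ)/def2-SVP in the gas phase. That is the bare electronic figure, and each further kind of energy is a new look at the same saddle point. Bringing in zero-point energy gives a barrier that comes to 21.0 kcal/mol in electronic energy with zero-point energy above the separated molecules at ωB97M-V/def2-TZVP//B3LYP-D3(BJ)/def2-SVP in the gas phase. Enthalpy is the next kind to read. The enthalpy of activation is the difference in heat content between the transition state and the starting molecules. For this step the calculation has a barrier that comes to 20.2 kcal/mol in enthalpy above the separated molecules at ωB97M-V/def2-TZVP//B3LYP-D3(BJ)/def2-SVP in the gas phase. Free energy is where a planner looks next, and it comes out as a barrier that comes to 34.3 kcal/mol in free energy (harmonic, 1 atm) above the separated molecules at ωB97M-V/def2-TZVP//B3LYP-D3(BJ)/def2-SVP in the gas phase. Treating the low modes in Grimme's way brings a barrier that comes to 34.7 kcal/mol in free energy (low modes after Grimme, 1 atm) above the separated molecules at ωB97M-V/def2-TZVP//B3LYP-D3(BJ)/def2-SVP in the gas phase. The standard state is the last setting to change. Moving to a molar standard state with those same low modes gives a barrier that comes to 32.8 kcal/mol in free energy (low modes after Grimme, 1 M) above the separated molecules at ωB97M-V/def2-TZVP//B3LYP-D3(BJ)/def2-SVP in the gas phase. The harmonic treatment on that same standard state gives a barrier that comes to 32.4 kcal/mol in free energy (harmonic, 1 M) above the separated molecules at ωB97M-V/def2-TZVP//B3LYP-D3(BJ)/def2-SVP in the gas phase.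

Now the zero. From the complex that the two molecules form, the electronic climb is a barrier that comes to 17.9 kcal/mol in electronic energy above the complex of the two partners at ωB97M-V/def2-TZVP//B3LYP-D3(BJ)/def2-SVP in the gas phase. Enthalpy from the same complex gives a barrier that comes to 17.5 kcal/mol in enthalpy above the complex of the two partners at ωB97M-V/def2-TZVP//B3LYP-D3(BJ)/def2-SVP in the gas phase. Free energy with the low modes after Grimme, from that complex again, gives a barrier that comes to 20.9 kcal/mol in free energy (low modes after Grimme, 1 atm) above the complex of the two partners at ωB97M-V/def2-TZVP//B3LYP-D3(BJ)/def2-SVP in the gas phase.

How far apart do the two zeros lie in the calculation used for the geometries? The barrier in electronic energy at B3LYP-D3(BJ)/def2-SVP in the gas phase counted from the complex of the two partners and that counted from the separated molecules lie 0.1 kcal/mol apart, which counts as about the same. One caution: in a basis of this size each partner borrows the other's basis functions once the two are close, which lowers the complex and the transition state by a few kcal/mol against the separated molecules (basis-set superposition).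

Where does the step lead? The step has a -40.8 kcal/mol reaction energy in electronic energy between the minima at the two ends of the path at ωB97M-V/def2-TZVP//B3LYP-D3(BJ)/def2-SVP in the gas phase. The geometry calculation gives a -36.5 kcal/mol reaction energy in electronic energy between the minima at the two ends of the path at B3LYP-D3(BJ)/def2-SVP in the gas phase.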